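`C[C:9]1([C:5](N)=[O:3])N[N:1]1[NH2:8]`

I start with the ring in which the bonds change. At the saddle point six atoms close it: H8, O3, C5, C9, N1, N8. I walk round it in `C[C:9]1([C:5](N)=[O:3])N[N:1]1[NH2:8]`. H8 sits on N8, the amino nitrogen outside the three-membered ring. N8 is bonded to N1, a ring nitrogen. N1 is bonded to C9, the ring carbon that bears the methyl group and the amide carbon C5. C5 carries O3 as a double bond. So the chain from H8 to O3 is unbroken, and only the O3-H8 link is missing.

Now the changes. O3-H8 forms. N8-H8 breaks. C9-N1 breaks, and that opens the three-membered ring. N1-N8 rises to a double bond. C5-C9 rises to a double bond. C5-O3 drops to a single bond. I check this against the product `[H]/[N:8]=[N:1]/N/[C:9](C)=[C:5](/N)[OH:3]`. O3 holds the former H8 there, C9 and C5 share a double bond, and N8 and N1 share a double bond. Good, the count is six bonds in one step.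

The saddle point and the minima on both sides were optimised at B3LYP-D3(BJ)/def2-SVP. The other levels are single points on those structures. How high is the barrier at each level? How much does the number move away from the geometry's own level?

I fix the convention: barriers are counted from the minimum at the reactant end of the path; unless something else is named they are given in electronic energy, in the gas phase, at B3LYP-D3(BJ)/def2-SVP.

The barriers come next, and keeping the structures of the saddle point and of the minima on both sides as B3LYP-D3(BJ)/def2-SVP gave them, the barrier in electronic energy above the minimum at the reactant end of the path in the gas phase is 12.8 kcal/mol at B3LYP-D3(BJ)/def2-SVP, 22.7 kcal/mol at M06-2X/def2-TZVP and 21.9 kcal/mol at ωB97M-V/def2-TZVP.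

Now the reaction energies, in the same order. The calculation gives a reaction energy in electronic energy between the minima at the two ends of the path at B3LYP-D3(BJ)/def2-SVP in the gas phase that comes to -9.2 kcal/mol. Next comes a reaction energy in electronic energy between the minima at the two ends of the path at M06-2X/def2-TZVP//B3LYP-D3(BJ)/def2-SVP in the gas phase that comes to -1.2 kcal/mol. Then comes a reaction energy in electronic energy between the minima at the two ends of the path at ωB97M-V/def2-TZVP//B3LYP-D3(BJ)/def2-SVP in the gas phase that comes to -1.0 kcal/mol.

The shifts remain. By the calculation, going from B3LYP-D3(BJ)/def2-SVP to M06-2X/def2-TZVP//B3LYP-D3(BJ)/def2-SVP, in electronic energy in the gas phase, raises the barrier, counted from the minimum at the reactant end of the path, by 9.9 kcal/mol. By the same calculation, going from B3LYP-D3(BJ)/def2-SVP to ωB97M-V/def2-TZVP//B3LYP-D3(BJ)/def2-SVP, in electronic energy in the gas phase, raises the barrier, counted from the minimum at the reactant end of the path, by 9.1 kcal/mol.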